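The groups around the reacting atoms can be read directly from the drawn reaction, `COC/[CH:4]=[N+:2]1\CCC(=O)[N-:7]1.N#CC[N:9]=[CH2:3]>>COC[C@H:4]1[N:2]2CCC(=O)[N:7]2[N:9](CC#N)[CH2:3]1`. Partner A is `COC/[CH:4]=[N+:2]1\CCC(=O)[N-:7]1`, which bears N2, C4 and N7, and partner B is `[CH2:3]=[N:9]CC#N`, which bears C3 and N9. C4 carries a methoxymethyl group and one hydrogen, and it is doubly bonded to the positively charged N2. N2 is bonded directly to the negatively charged N7 in a five-membered ring, completed by two methylene groups and a carbonyl carbon, and that carbonyl carbon stands next to N7. In partner B, C3 is a methylene end doubly bonded to N9, and N9 bears the cyanomethyl group. The step drawn here, read from left to right, is a 1,3-dipolar cycloaddition of an azomethine imine to an imine. This way round is one of two ways in which these two partners could add; calculation alone does not settle which way such partners take in an experiment.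

Two bonds form, C4-C3 and N7-N9, and a new five-membered ring closes through C4, C3, N9, N7 and N2. C4-N2 and C3-N9 each drop to a single bond. How long are the new bonds at the transition state, and how far has each one come? Which partner gives up charge? At the transition state the reacting atoms form a ring of five atoms, in the exo arrangement. The optimised structure has a single imaginary frequency of 474i cm-1 and lengths of 1.95 Å for C4-C3 and 2.25 Å for N7-N9 at the transition state. The same two bonds end at a C4-C3 distance of 1.55 Å at the product end of the path and an N7-N9 distance of 1.39 Å. Bond orders are Wiberg bond orders in the IAO basis and charges are IAO charges, at B3LYP-D3(BJ)/def2-SVP. Which new bond has come further? At the transition state, C4-C3 is further along than N7-N9: the bond order of N7-N9 at the transition state, 0.27, is smaller than that of C4-C3, 0.52. In terms of progress, C4-C3 has covered 54% of the way to its product bond order at the transition state, and N7-N9 has covered 27% of the way to its product bond order. Across both bonds, the two forming bonds have made 40% of their change in bond order on average, and this is a central transition state. The bonds of the starting molecules stand at C4-N2 with a bond order of 1.24 at the transition state, C3-N9 with a bond order of 1.46 and N2-N7 with a bond order of 1.28. On the question of charge, partner A has given up 0.15 e of charge at the transition state, and partner B has taken up 0.15 e of charge at the transition state. Along the path the bonds change in one stage.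

How high is the step, and where does it end? Unless something else is named, barriers are counted from the separated molecules and given in electronic energy, in the gas phase, at ωB97M-V/def2-TZVP//B3LYP-D3(BJ)/def2-SVP. The calculation gives a 9.4 kcal/mol barrier at ωB97M-V/def2-TZVP//B3LYP-D3(BJ)/def2-SVP in the gas phase, in electronic energy, above the separated molecules. The computed end point of the step is a reaction energy of -20.2 kcal/mol at ωB97M-V/def2-TZVP//B3LYP-D3(BJ)/def2-SVP in the gas phase, in electronic energy, between the separate, relaxed molecules of the two sides.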